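`N/N=[CH:6]/[C:5](=[C:1]=[O:2])[NH2:9]`

Let us start with the bonds. C6-C1 forms, and C5-C6 breaks. That is the whole skeleton of the step, and you can read it straight off the labelled reaction: `N/N=[CH:6]/[C:5](=[C:1]=[O:2])[NH2:9]>>N/N=[CH:6]/[C:1](=[O:2])[C-:5]=[NH2+:9]`.

Look at the reactant, `N/N=[CH:6]/[C:5]([NH2:9])=[C:1]=[O:2]`. C5 carries three things: the amino nitrogen N9, the carbon C6 of the chain that ends in the two nitrogens, and the cumulated carbon C1, which in turn holds O2. What happens to C6? It leaves C5 and settles on the neighbouring C1. In the product, `N/N=[CH:6]/[C:1](=[O:2])[C-:5]=[NH2+:9]`, C1 is a carbonyl carbon standing between C6 and C5, and C5 is drawn with a negative formal charge next to a positively charged N9. Which atoms take part at the saddle point? C6, C5 and C1, so there the reacting atoms form a ring of three atoms.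

The saddle point and the minima on both sides of it were optimised at B3LYP-D3(BJ)/def2-SVP, and every other level takes over those structures. Now the questions. How high is the climb for such a shift of a carbon group? And how much does the answer move when you change the level?

You need a convention for the energies: barriers are counted from the minimum at the reactant end of the path; unless something else is named they are given in electronic energy, in the gas phase, at B3LYP-D3(BJ)/def2-SVP.

Take the shifts, level by level. Start with the change that keeps the basis set of the geometry: in electronic energy in the gas phase, the change from B3LYP-D3(BJ)/def2-SVP to B3LYP/def2-SVP//B3LYP-D3(BJ)/def2-SVP moves the barrier, counted from the minimum at the reactant end of the path, by 0.4 kcal/mol, which counts as about the same. Next on our list, in electronic energy in the gas phase, the change from B3LYP-D3(BJ)/def2-SVP to M06-2X/def2-TZVP//B3LYP-D3(BJ)/def2-SVP raises the barrier, counted from the minimum at the reactant end of the path, by 2.3 kcal/mol. And what about the third one? There, in electronic energy in the gas phase, the change from B3LYP-D3(BJ)/def2-SVP to ωB97M-V/def2-TZVP//B3LYP-D3(BJ)/def2-SVP raises the barrier, counted from the minimum at the reactant end of the path, by 2.6 kcal/mol.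

Now the barriers themselves, in the same order of levels. The calculation gives this result: keeping the structures of the saddle point and of the minima on both sides as B3LYP-D3(BJ)/def2-SVP gave them, the barrier in electronic energy above the minimum at the reactant end of the path in the gas phase is 44.6 kcal/mol at B3LYP-D3(BJ)/def2-SVP, 44.2 kcal/mol at B3LYP/def2-SVP, 46.9 kcal/mol at M06-2X/def2-TZVP and 47.2 kcal/mol at ωB97M-V/def2-TZVP.

What does the step cost between its two ends? At the geometry's own level the calculation gives a reaction energy of 19.1 kcal/mol in electronic energy between the minima at the two ends of the path at B3LYP-D3(BJ)/def2-SVP in the gas phase. The next level gives a reaction energy of 19.1 kcal/mol in electronic energy between the minima at the two ends of the path at B3LYP/def2-SVP//B3LYP-D3(BJ)/def2-SVP in the gas phase. Then you have a reaction energy of 21.4 kcal/mol in electronic energy between the minima at the two ends of the path at M06-2X/def2-TZVP//B3LYP-D3(BJ)/def2-SVP in the gas phase. The remaining level gives a reaction energy of 19.5 kcal/mol in electronic energy between the minima at the two ends of the path at ωB97M-V/def2-TZVP//B3LYP-D3(BJ)/def2-SVP in the gas phase.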